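The question is which bonds change between the named atoms in `C1CCC(C[CH:8]=[O+:9][BH3-:4])C1>>C1CCC(C[CH2:8][O:9][BH2:4])C1`, and what stands at those atoms. On the left, C8 is a carbonyl carbon with three neighbours: one hydrogen, O9 through a double bond, and a methylene group. That methylene group links C8 to a cyclopentane ring, a saturated ring of five carbons that bears this chain as its one substituent. O9 carries a formal positive charge and has B4 as its other neighbour. B4 carries a formal negative charge and has four neighbours: O9 and three hydrogens, one of them named H4.

The step drawn here, read from left to right, is a hydride shift from boron to carbon in the Lewis adduct of a borane and a carbonyl compound.

Both sides hold the same atoms, one molecule on each side, and each molecule has a net charge of zero. Two bonds at H4 change as drawn: H4-C8 forms and B4-H4 breaks. C8-O9 drops to a single bond. B4-O9 is drawn as a single bond on both sides of the arrow. The two unnamed hydrogens on B4, the hydrogen on C8, the methylene group and the cyclopentane ring are drawn alike on both sides. The product is new in its H4-C8 bond: C8 now has four neighbours, two of them hydrogens, and O9 has two single bonds and no formal charge, while B4, also uncharged, has three neighbours, O9 and two hydrogens.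

Counted from the reactant at its lowest located minimum; in this class one molecule passes through the saddle point; all at B3LYP-D3(BJ)/def2-SVP in the gas phase, the geometries and harmonic frequencies too. The energy that vibrations keep at absolute zero, the zero-point energy, differs between starting point and saddle point: that difference is added. This reaction's barrier: 15.9 kcal/mol in electronic energy, 14.9 kcal/mol with zero-point energy; the correction is -1.0 kcal/mol. Over 177 counted reactions of the class: a median of -0.9 kcal/mol, -1.2 kcal/mol to -0.7 kcal/mol for four in five. What to try on a further reaction of the class: take off 0.9 kcal/mol, allow a margin of 0.3 kcal/mol; at least four cases in five stayed inside that. For this reaction the median correction gives 15.0 kcal/mol, the computed barrier 14.9 kcal/mol: a gap of 0.1 kcal/mol, inside the margin.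

How often such an estimate holds was counted on some computed cases of the class; for further cases it may hold less often.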